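`CC(C)C[C:2](=[CH2:6])[CH2:1][N:9]=[N+:3]=[N-:8]`

Notes to self, allylic azide. N8-C6 has to form and N9-C1 has to break; those are the two bonds to keep track of in `CC(C)C[C:2](=[CH2:6])[CH2:1][N:9]=[N+:3]=[N-:8]>>CC(C)C[C:2]([CH2:6][N:8]=[N+:3]=[N-:9])=[CH2:1]`.

Start with the left side. C1 is a methylene carbon holding the azide through N9. N9 is joined to the central nitrogen N3, and N3 to the terminal nitrogen N8. N3 bears the formal plus charge, N8 the formal minus. C2 carries three groups: C1, the isobutyl group, and C6, a methylene end tied to C2 by the double bond. On the right side the azide is attached to C6 through N8, N3 is still central, and N9 is the terminal nitrogen with the formal minus charge. C1-C2 rises to a double bond and C2-C6 drops to a single bond. So C1 and C6 swap roles, and so do N9 and N8. C6 is the carbon that has to pick up N8, C1 the carbon that has to give up N9. The labelled atoms run C6, C2, C1, N9, N3, N8 along one chain. N3 is bonded to both N8 and N9 on either side, so the azide keeps its three nitrogens in one unit. No bond of the isobutyl group changes in the drawing.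

The step drawn here, read from left to right, is a [3,3]-sigmatropic shift of an allylic azide (Winstein rearrangement). The molecules on the two sides of this step are the same, though atoms have changed places: the step is degenerate.

Two things to pin down along the path: the place and the height of the transition state. Conventions for these notes: here the level is B3LYP-D3(BJ)/def2-SVP in the gas phase, energies are told in electronic energy and a barrier is measured from the minimum at the reactant end of the path, save where something else is named. By bond order is meant the Wiberg bond order in the IAO basis, by charge the IAO charge.

Which distances do N8-C6 and N9-C1 have at a point on the climb? Once 27% of the stretch of the path in which the bonds change lies behind, the electronic energy at B3LYP-D3(BJ)/def2-SVP in the gas phase has come to 19.3 kcal/mol above the minimum at the reactant end of the path; N8-C6 measures 2.34 Å (bond order 0.15), N9-C1 measures 1.75 Å (0.71). Along the path the bonds change in one stage.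

Where does the transition state lie? The transition state lies at 51% of the stretch of the path in which the bonds change. Is that transition state early, central or late? Early or late is judged here by the bond orders: on average the two forming and breaking bonds have come 51% of their way at the transition state (early under 40%, late over 60%), which makes it central; the place on the way, in per cent of the stretch, is a second measure. How high does it stand? The calculation gives a 26.1 kcal/mol barrier in electronic energy above the minimum at the reactant end of the path at B3LYP-D3(BJ)/def2-SVP in the gas phase. Beside it stands a 28.0 kcal/mol barrier in electronic energy above the minimum at the reactant end of the path at ωB97M-V/def2-TZVP//B3LYP-D3(BJ)/def2-SVP in the gas phase.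

Back to N8-C6 and N9-C1 at that place on the path: once 51% of the stretch of the path in which the bonds change lies behind, the electronic energy at B3LYP-D3(BJ)/def2-SVP in the gas phase has come to 26.1 kcal/mol above the minimum at the reactant end of the path; N8-C6 measures 2.07 Å (bond order 0.39), N9-C1 measures 2.09 Å (0.38). At 51% of that stretch the path is not yet at its end: the energy there lies 25.0 kcal/mol above the minimum at the product end of the path. The calculation also has a reaction energy that comes to 1.1 kcal/mol in electronic energy between the minima at the two ends of the path at B3LYP-D3(BJ)/def2-SVP in the gas phase.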